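I start with what the forecaster could see: the two structures, the bonds that change, the level, the medium and the question asked. What it could not see was any number from the calculation.

Here is the step as drawn: `CC/[N:9]=[N+:8](\C)[N-:5]C(C)=O.Br[C:1]#[CH:7]>>CC[N:9]1[N:8](C)[N:5](C(C)=O)[CH:7]=[C:1]1Br`. As drawn, from left to right, this step is a 1,3-dipolar cycloaddition of an azimine to an alkyne. Partner A is `CC/[N:9]=[N+:8](\C)[N-:5]C(C)=O`, which bears N5, N8 and N9, and partner B is `[CH:7]#[C:1]Br`, which bears C1 and C7.

I read the structures first. N9 carries the ethyl group. N8 carries the methyl group and the formal positive charge. N5 carries the acetyl group and the formal negative charge. C1 carries the bromine, and C7 carries the hydrogen. N9 bonds to C1, and N5 bonds to C7. N9-N8 drops to a single bond. C1-C7 drops to a double bond. The product contains a five-membered ring.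

Now the forecaster's reasoning. It expected the acetyl group to pull electron density away from N5. It expected C7, with its hydrogen, to be easier to approach than C1, with its bromine. The forecaster concluded that N5-C7 would be the shorter of the two new bonds at the transition state. The forecaster argued that the alkyne would need to bend only slightly at that stage, and that partner A would keep its original bonding. It concluded that the transition state would be central. For the barrier, the forecaster reasoned that a cycloaddition of this type would carry an intrinsic electronic cost. It expected an entropic penalty on top for bringing two molecules together in the gas phase. The forecaster judged that neither the acetyl group nor the bromine would do much to lower the barrier.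

Now I turn to the calculation, one point at a time. The saddle point carries a single imaginary frequency of 301i cm-1. The path runs in one stage.

I take the new bonds one by one. The optimised structure has N9-C1 measuring 2.29 Å at the transition state. The forecast of 2.35 Å for N9-C1 was 0.06 Å too long, which counts as a hit. Its partner bond appears with N5-C7 measuring 2.13 Å. The forecast of 2.20 Å for N5-C7 was 0.07 Å too long, which counts as a hit.

Energy is my next question. Energies are given in free energy (harmonic, 1 atm) at PBE0-D3(BJ)/def2-TZVP//B3LYP-D3(BJ)/def2-SVP in the gas phase, unless something else is named, and a barrier is counted from the separated molecules. I begin with the cost of reshaping the two molecules and the attraction between them. The 6.3 kcal/mol of electronic energy to distort partner A, the 11.4 kcal/mol of electronic energy to distort partner B and the electronic interaction energy of -10.8 kcal/mol between them add up to the barrier of 6.9 kcal/mol in electronic energy above the separated molecules at B3LYP-D3(BJ)/def2-SVP in the gas phase. For the overall step, I note a reaction energy in free energy (harmonic, 1 atm) between the separate, relaxed molecules of the two sides at PBE0-D3(BJ)/def2-TZVP//B3LYP-D3(BJ)/def2-SVP in the gas phase that comes to -55.3 kcal/mol. Now I come to the climb itself. The calculation gives a 23.9 kcal/mol barrier in free energy (harmonic, 1 atm) above the separated molecules at PBE0-D3(BJ)/def2-TZVP//B3LYP-D3(BJ)/def2-SVP in the gas phase. The blind forecast of 30.0 kcal/mol for the barrier in free energy (harmonic, 1 atm) above the separated molecules at PBE0-D3(BJ)/def2-TZVP//B3LYP-D3(BJ)/def2-SVP in the gas phase was 6.1 kcal/mol too high.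

That leaves the bonding at the saddle point. Bond orders are Wiberg bond orders in the IAO basis and charges are IAO charges, at B3LYP-D3(BJ)/def2-SVP. How far has charge travelled? Partner A has given up 0.07 e of charge at the transition state, and partner B has taken up 0.07 e of charge at the transition state. The orbitals come in here. The gap from the HOMO of partner B to the LUMO of partner A at B3LYP-D3(BJ)/def2-SVP, 5.3 eV, is smaller than the gap from the HOMO of partner A to the LUMO of partner B at B3LYP-D3(BJ)/def2-SVP, 6.4 eV.

I look at the two multiple bonds of the reactants and find a bond order of 1.42 for N9-N8 at the transition state and a bond order of 2.49 for C1-C7. For the new bonds I find a bond order of 0.26 for N9-C1 and a bond order of 0.31 for N5-C7. I put those on the scale of the product. N9-C1 has covered 24% of the way to its product bond order at the transition state. N5-C7 has covered 28% of the way to its product bond order. The two forming bonds have made 26% of their change in bond order on average. The blind forecast that the transition state would be central does not hold: the transition state is early.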